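The forecaster's first thought on these structures would go to the linear chain of carbon, nitrogen and sulfur on the ring. I write the step down as drawn: `COCc1ccc([C:4]#[N+:8][S-:6])cc1.C[CH:1]=[CH2:7]>>COCc1ccc([C:4]2=[N:8][S:6][CH2:7][C@@H:1]2C)cc1`. As drawn, from left to right, this step is a 1,3-dipolar cycloaddition of a nitrile sulfide to an alkene. Partner A is `COCc1ccc([C:4]#[N+:8][S-:6])cc1`, which bears C4, S6 and N8, and partner B is `[CH2:7]=[CH:1]C`, which bears C1 and C7.

I read the drawing atom by atom. C4 carries the aryl ring, and the methoxymethyl group sits at the far end of that ring. N8 links C4 to S6. The drawing puts a formal plus on N8 and a formal minus on S6. In the alkene, C1 bears the methyl group and C7 is the terminal carbon. C4-C1 forms. S6-C7 forms. C4-N8 drops to a double bond. C1-C7 drops to a single bond. The product holds a five-membered ring.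

Now I follow the forecaster. The forecaster reasoned that C4 would be the electron-poor end of the dipole and that S6 would carry the excess charge. It expected the two new bonds to differ because the two ends differ in size. It reasoned that the bond between two small carbons should be the more advanced one. It expected the bond to the large and soft sulfur to stay long. It judged that both distances would still be far from full bonds. It pictured a dipole only partly bent. The forecaster concluded that the transition state should stand central between reactants and product.

The barrier came next in that reasoning. The forecaster reasoned that this pairing of the ends would suit the large sulfur. It argued that the pairing would be a poorer electronic match, since C7 should be the more electron-rich alkene carbon. It expected a barrier somewhat above that of the best pairing. It reasoned that bringing two molecules together would add an entropic cost to the free energy.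

That is the whole forecast, and I commit to each step of the calculation as it comes. The path runs in one stage.

I begin with the carbon-carbon bond that closes the ring. The optimised structure has a C4-C1 distance of 2.27 Å at the transition state, and the finished ring has a C4-C1 distance of 1.53 Å at the product end of the path. The blind forecast of 2.25 Å for C4-C1 at the transition state was 0.02 Å too short, which counts as a hit.

I go on to the sulfur end. The saddle point of the calculation shows an S6-C7 distance of 2.71 Å, and the finished ring shows an S6-C7 distance of 1.85 Å at the product end of the path. The blind forecast of 2.55 Å for S6-C7 at the transition state was 0.16 Å too short.

How far have the bonds come? I need a measure for that: by bond order is meant the Wiberg bond order in the IAO basis, by charge the IAO charge, at B3LYP-D3(BJ)/def2-SVP. The new bonds stand at C4-C1 with a bond order of 0.28 at the transition state and S6-C7 with a bond order of 0.27. The old bonds stand at C4-N8 with a bond order of 2.11 and C1-C7 with a bond order of 1.65. C4-C1 has made 29% of its change in bond order, and S6-C7 has made 27% of its change in bond order. The two forming bonds have made 28% of their change in bond order on average. The blind forecast that the transition state would be central does not hold: the transition state is early.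

What does it cost to reach this geometry? I fix the convention: unless something else is named, an energy here is a free energy (low modes after Grimme, 1 M) at ωB97X-D/def2-TZVP on geometries from B3LYP-D3(BJ)/def2-SVP in the gas phase, and a barrier is counted from the separated molecules. I split the electronic climb into its parts. The 15.8 kcal/mol of electronic energy to distort partner A, the 5.7 kcal/mol of electronic energy to distort partner B and the electronic interaction energy of -15.1 kcal/mol between them add up to the barrier of 6.4 kcal/mol in electronic energy above the separated molecules at B3LYP-D3(BJ)/def2-SVP in the gas phase. The electronic distortion energy of partner B at B3LYP-D3(BJ)/def2-SVP in the gas phase, 5.7 kcal/mol, is smaller than that of partner A, 15.8 kcal/mol.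

I check the frontier orbitals of the two partners. The gap from the HOMO of partner A to the LUMO of partner B at B3LYP-D3(BJ)/def2-SVP, 6.1 eV, is larger than the gap from the HOMO of partner B to the LUMO of partner A at B3LYP-D3(BJ)/def2-SVP, 5.1 eV.

Where does the path end? The step comes out with a -32.3 kcal/mol reaction energy in free energy (low modes after Grimme, 1 M) between the separate, relaxed molecules of the two sides at ωB97X-D/def2-TZVP//B3LYP-D3(BJ)/def2-SVP in the gas phase.

One number remains. The climb to the saddle point comes out as a barrier of 24.3 kcal/mol in free energy (low modes after Grimme, 1 M) above the separated molecules at ωB97X-D/def2-TZVP//B3LYP-D3(BJ)/def2-SVP in the gas phase. The blind forecast of 21.0 kcal/mol for the barrier in free energy (low modes after Grimme, 1 M) above the separated molecules at ωB97X-D/def2-TZVP//B3LYP-D3(BJ)/def2-SVP in the gas phase was 3.3 kcal/mol too low.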